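`Br[C:5]([CH:3]=[CH2:9])=[CH2:1].C[C:6](C1CC1)=[S:4]>>C[C@@:6]1(C2CC2)[CH2:9][CH:3]=[C:5](Br)[CH2:1][S:4]1`

`Br[C:5]([CH:3]=[CH2:9])=[CH2:1].COC[C:6](C)=[S:4]>>COC[C@:6]1(C)[CH2:9][CH:3]=[C:5](Br)[CH2:1][S:4]1`

Read from left to right, both reactions drawn here are of one class: each is a hetero-Diels-Alder reaction of a diene with a thiocarbonyl compound.

One change between the two drawings: the group on C6. The cyclopropyl member has a cyclopropyl group there, a three-membered carbon ring joined through one of its carbons; the methoxymethyl member has a methoxymethyl group, a methylene carrying a methoxy oxygen. In both, the group sits directly on C6, an atom that gains a bond, and C6 also carries a methyl. The rest of the drawing is shared. The diene is a four-carbon chain with ends C1 and C9 and inner carbons C5 and C3, with bromine on C5. The partner is a thioketone, C6 double-bonded to sulfur S4. Two bonds form, C9-C6 and C1-S4; nothing breaks outright. C6-S4 drops to a single bond, C5-C1 and C9-C3 each drop to a single bond, and C3-C5 rises to a double bond. The products are six-membered rings with one sulfur and five carbons, running S4, C1, C5, C3, C9, C6. Bromine stays on C5, now a ring alkene carbon. C6 is a stereocentre bonded to S4, C9, the methyl and the varied group.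

All barriers here are electronic energies from one level, B3LYP-D3(BJ)/def2-SVP; gaps of 1.0 kcal/mol or less are left uncalled; the zero of both barriers is the separated molecules; no structure is optimised anew in the solvent model: the geometries are the gas-phase ones.

In the gas phase one finds a barrier of 9.4 kcal/mol for the cyclopropyl member and of 5.4 kcal/mol for the methoxymethyl member; between the two lies a gap of 4.0 kcal/mol, the methoxymethyl member being the lower.

The barriers in a conductor-like polarizable continuum model of toluene are 9.9 kcal/mol for the cyclopropyl member and 5.8 kcal/mol for the methoxymethyl member, a gap of 4.1 kcal/mol with the methoxymethyl member as the lower.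

The barriers move by +0.5 kcal/mol for the cyclopropyl member and by +0.4 kcal/mol for the methoxymethyl member between the gas phase and the conductor-like model of toluene; the gap, the methoxymethyl member's barrier less the cyclopropyl member's, goes from -4.0 kcal/mol to -4.1 kcal/mol: a move of 0.1 kcal/mol.

Taking the counted pairs of the class together, 80 pairs of 107 reactions, 0.4 kcal/mol is the median size of a barrier's move and 0.2 kcal/mol that of a gap's; eight of ten gaps move by 0.4 kcal/mol or less; the order that is called in the gas phase, in 57 pairs, stands in the conductor-like model of toluene in 57, is turned round in none and is too close to call in none; this pair is among those counted.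

Where a further pair of the class comes in, what the gap is in the gas phase serves as the estimate in the conductor-like model of toluene, and eight of ten stay within 0.4 kcal/mol of that; a single barrier is another matter: its median move, 0.4 kcal/mol, is at least twice the gap's, 0.2 kcal/mol; how true the continuum model is lies outside these numbers.

This pair's own move of the gap, 0.1 kcal/mol, lies within the 0.4 kcal/mol that covers eight cases of ten; the pair's order holds: the methoxymethyl member has the lower barrier in the gas phase and in the conductor-like model of toluene.

How often such an estimate holds was counted on some computed cases of the class; for further cases it may hold less often.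

The members are compared by their exo transition states, and the endo ones are left out. On the same geometries the more reliable ωB97M-V/def2-TZVP gives gas-phase barriers of 15.8 kcal/mol for the cyclopropyl member and 12.4 kcal/mol for the methoxymethyl member.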